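The ring of `Clc1cccc(-[c:1]2nc[cH:6][n:9][n:3]2)c1` has six atoms, three of them nitrogen. C1 carries a phenyl group with a chlorine on it and has N3 as one ring neighbour and a second ring nitrogen as the other. C6 carries hydrogen and has N9 beside it. In the alkyne `c1coc([C:2]#[CH:7])n1`, C2 carries an oxazole ring and C7 carries hydrogen. The step as drawn is `Clc1cccc(-[c:1]2nc[cH:6][n:9][n:3]2)c1.c1coc([C:2]#[CH:7])n1>>Clc1cccc(-[c:1]2nc[cH:6][cH:7][c:2]2-c2ncco2)c1.[N:9]#[N:3]`.

Two bonds form, C1-C2 and C6-C7, and two break, C1-N3 and N9-C6. N3 and N9 leave as dinitrogen, and the new ring carries the phenyl group and the oxazole ring on the neighbouring atoms C1 and C2. As drawn, from left to right, this step is a Diels-Alder reaction of a triazine or pyridazine with an alkyne in which dinitrogen leaves in the same kinetic step. From the saddle point the path followed at this level leads down to the aromatic ring and dinitrogen and passes the bicyclic adduct's geometry without stopping at a minimum.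

How high is the barrier to this change, and how far does that number differ from level to level on the same structures? The saddle point and the minima on both sides were optimised at B3LYP-D3(BJ)/def2-SVP, and each further level here is a single point on those geometries. Unless something else is named, an energy here is an electronic energy at B3LYP-D3(BJ)/def2-SVP in the gas phase and a barrier is counted from the separated molecules. At the geometry's own level, the step has a barrier that comes to 15.1 kcal/mol above the separated molecules, in electronic energy at B3LYP-D3(BJ)/def2-SVP in the gas phase. For the step as a whole, the calculation has a reaction energy that comes to -97.4 kcal/mol between the separate, relaxed molecules of the two sides, in electronic energy at B3LYP-D3(BJ)/def2-SVP in the gas phase.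

The basis set comes first, with the functional of the geometry's own level kept. What does B3LYP-D3(BJ)/6-31G(d) give? This single point yields a barrier that comes to 14.2 kcal/mol above the separated molecules, in electronic energy at B3LYP-D3(BJ)/6-31G(d)//B3LYP-D3(BJ)/def2-SVP in the gas phase. Beside it stands a reaction energy that comes to -97.8 kcal/mol between the separate, relaxed molecules of the two sides, in electronic energy at B3LYP-D3(BJ)/6-31G(d)//B3LYP-D3(BJ)/def2-SVP in the gas phase. Going from B3LYP-D3(BJ)/def2-SVP to B3LYP-D3(BJ)/6-31G(d)//B3LYP-D3(BJ)/def2-SVP, in electronic energy in the gas phase, moves the barrier, counted from the separated molecules, by 0.9 kcal/mol: the two values count as about the same.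

And with B3LYP-D3(BJ)/def2-TZVP, the next basis set? Here the step has a barrier that comes to 19.0 kcal/mol above the separated molecules, in electronic energy at B3LYP-D3(BJ)/def2-TZVP//B3LYP-D3(BJ)/def2-SVP in the gas phase. The two sides of the reaction are linked by a reaction energy that comes to -97.4 kcal/mol between the separate, relaxed molecules of the two sides, in electronic energy at B3LYP-D3(BJ)/def2-TZVP//B3LYP-D3(BJ)/def2-SVP in the gas phase. Going from B3LYP-D3(BJ)/def2-SVP to B3LYP-D3(BJ)/def2-TZVP//B3LYP-D3(BJ)/def2-SVP, in electronic energy in the gas phase, raises the barrier, counted from the separated molecules, by 3.9 kcal/mol.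

Now the basis set of the geometry's own level returns, and the question turns to the method. What stands at B3LYP/def2-SVP? The same saddle point carries a barrier that comes to 29.6 kcal/mol above the separated molecules, in electronic energy at B3LYP/def2-SVP//B3LYP-D3(BJ)/def2-SVP in the gas phase. The step as a whole shows a reaction energy that comes to -91.9 kcal/mol between the separate, relaxed molecules of the two sides, in electronic energy at B3LYP/def2-SVP//B3LYP-D3(BJ)/def2-SVP in the gas phase. Going from B3LYP-D3(BJ)/def2-SVP to B3LYP/def2-SVP//B3LYP-D3(BJ)/def2-SVP, in electronic energy in the gas phase, raises the barrier, counted from the separated molecules, by 14.5 kcal/mol.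

Which numbers belong to M06-2X/def2-TZVP, the remaining level? This single point yields a barrier that comes to 23.5 kcal/mol above the separated molecules, in electronic energy at M06-2X/def2-TZVP//B3LYP-D3(BJ)/def2-SVP in the gas phase. For the whole step it has a reaction energy that comes to -99.8 kcal/mol between the separate, relaxed molecules of the two sides, in electronic energy at M06-2X/def2-TZVP//B3LYP-D3(BJ)/def2-SVP in the gas phase. Going from B3LYP-D3(BJ)/def2-SVP to M06-2X/def2-TZVP//B3LYP-D3(BJ)/def2-SVP, in electronic energy in the gas phase, raises the barrier, counted from the separated molecules, by 8.4 kcal/mol.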